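Study note to self, the step as drawn: `C1C(C[C@H](N(C[C:3]#[CH:1])Cc2nc3c(O)cccc3cc2)C#N)CCN(C1)Cc1ccccc1.[N-:8]=[N+:4]=[N:9]C1CCCCC1>>N#C[C@@H](N(C[c:3]1[n:8][n:4][n:9]([cH:1]1)C1CCCCC1)Cc1ccc2cccc(O)c2n1)CC1CCN(CC1)Cc1ccccc1`.

The forecaster reasoned that both new bonds would form in one event but at unequal rates. The drawing shows a cycloaddition of an azide to a terminal alkyne that gives the 1,4-triazole.

C1 is the terminal alkyne carbon and carries the hydrogen. C3 is the internal alkyne carbon and is joined to the methylene on the amine nitrogen. The nitrogen of that amine also bears the quinoline-methyl arm and the cyano-bearing carbon. In the azide, N9 carries the cyclohexyl ring, N4 is the central nitrogen and N8 is the terminal one. C1-N9 and C3-N8 are the new bonds, and in the product C3, C1, N9, N4 and N8 make up the triazole ring.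

The forecaster was shown the drawings, the bonds that change, the method and the questions, and no number. The forecaster judged that neither partner would be strongly activated. The cyclohexyl group should act as a simple electron-releasing alkyl group. The propargylic amine nitrogen should have only a mild inductive effect on the alkyne. The cyano-bearing carbon and the quinoline-methyl arm should be too remote to polarise the triple bond much. The forecaster expected a barrier like that of a simple alkyl azide with propyne, set by the cost of bending the azide and the alkyne. The forecaster assumed that dispersion contact between the cyclohexyl ring and the large substrate would pull the transition state down somewhat.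

For the geometry, the forecaster pictured both forming bonds as long. The forecaster reasoned that the bond at C1 could advance further because nothing would obstruct that terminal carbon. The forecaster expected C3-N8 to be the longer bond, because the substituent would hinder the approach and C3 should bend less readily.

Barriers count from the isolated molecules, in gas-phase electronic energy. Behind both geometries and energies stands a neural network potential, OrbMol v2. The potential aims to copy ωB97M-V with def2-TZVPD. A small network taught on related steps at the potential's target DFT level corrected geometries and energies alike.

On the height of the step, the calculation gives a barrier of 18.5 kcal/mol. The blind forecast of 18.0 kcal/mol for the barrier ended up 0.5 kcal/mol too low. For the overall step there is an energy change of -74.4 kcal/mol between the separated, relaxed molecules of the two sides. The barrier rests on a single starting conformer.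

Now the saddle point itself. The charges and the Wiberg bond orders are from GFN2-xTB. The new bonds stand at a bond order of 0.27 for C1-N9 at the saddle and a bond order of 0.28 for C3-N8. The alkyne carbons and the azide chain carry a bond order of 2.56 for C1-C3, a bond order of 1.49 for N9-N4 and a bond order of 2.04 for N4-N8.

Turning to the product, the finished bonds appear as C1-N9 at 1.35 Å in the path's last minimum and C3-N8 at 1.36 Å at the path's product end.

Back at the saddle point, the optimised structure shows C1-N9 of length 2.13 Å in the transition structure. The guess of 2.07 Å for C1-N9 lay 0.06 Å too short. The partner bond at C3 comes out as C3-N8 at 2.12 Å in the transition structure. The guess of 2.24 Å for C3-N8 came out 0.12 Å too long.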